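Which bonds change in this step, and how high is its barrier?

Start with the drawing: `CCC[C:3]1=[CH:7][CH2:5][C:6](=[O:4])[CH2:8]1>>CCC[C:3]([CH:7]=[CH2:5])=[CH2:8].[C-:6]#[O+:4]`. The reactant is a five-membered ring of carbons, and reading round the ring gives C3, C7, C5, C6 and C8, with C8 joined back to C3. C6 is the carbonyl carbon and bears O4. It has a methylene carbon on each side, C5 and C8. C5 is joined to C7, C8 is joined to C3, and C3 and C7 share the one carbon-carbon double bond of the ring. C3 carries the propyl group, an open chain of three carbons, and C7 carries one hydrogen. The two sides of the ring therefore differ as drawn: C8 is attached to the carbon with the propyl group, and C5 to the carbon with the hydrogen.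

The step drawn here, read from left to right, is a cheletropic loss of carbon monoxide from a cyclic ketone to a diene.

Two bonds break, and both are at C6: C5-C6 and C8-C6. That takes C6 and O4 out of the ring as carbon monoxide, where C6-O4 is drawn as a triple bond, with a formal negative charge on C6 and a formal positive charge on O4. The four remaining ring carbons open into a chain. C5-C7 rises to a double bond, C3-C8 rises to a double bond, and C7-C3 drops to a single bond. The new diene has two methylene ends, C5 and C8, while C3 keeps the propyl group and C7 keeps its hydrogen. The drawing moves no hydrogen from one carbon to another.

Barriers from the reactant at its lowest located minimum, in electronic energy, in the gas phase, on geometries optimised at B3LYP-D3(BJ)/def2-SVP.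

+2.3 kcal/mol: by so much this step's barrier moves from M06-2X/def2-TZVP, 54.4 kcal/mol, to ωB97M-V/def2-TZVP, 56.7 kcal/mol.

Its class, 378 steps computed alike, has a median of +2.4 kcal/mol for that change, with eight of ten from +2.0 kcal/mol to +2.7 kcal/mol: this step lies inside that span.

In eight of ten or more of these steps the class's median, added to the barrier at M06-2X/def2-TZVP, gave the barrier at ωB97M-V/def2-TZVP to within 0.4 kcal/mol: on a next step of the class computed alike allow for that much.

Held against this step: the sum, 56.8 kcal/mol, lies 0.1 kcal/mol from the barrier at ωB97M-V/def2-TZVP, 56.7 kcal/mol: inside the allowance.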